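`C[C:8](=O)[C:5](C)(C)N=[C:2]=[O:1]`

The bonds to be made and broken, C5-C2, C8-O1 and C5-C8, stand in the labelled reaction `C[C:8](=O)[C:5](C)(C)N=[C:2]=[O:1]>>C[C:8](=O)[O:1][C:2]1=N[C:5]1(C)C`. A carbon-carbon bond forms, a carbon-oxygen bond forms, a carbon-carbon bond breaks and a carbon-oxygen double bond becomes a single bond: this step and the other members of its class, steps that start from one molecule, taken from two public data sets and computed anew, share this pattern of bonds. In the steps of one class the same bonds change and the same ones share an atom; the members have at most 10 non-hydrogen atoms. The reactant is an open-chain molecule with a ketone and an isocyanate group on neighbouring carbons. C8 is the ketone carbon: it bears a methyl group and a doubly bonded oxygen, and its remaining bond runs to C5. C5 is a quaternary carbon carrying two methyl groups, C8 and the nitrogen of the isocyanate group. That nitrogen is doubly bonded to C2, and C2 is doubly bonded to O1, the terminal atom of the chain. C5-C8 breaks, which takes the acetyl unit of C8 off C5. C8-O1 forms, and C2-O1 drops to a single bond. C5-C2 forms, and it closes a three-membered ring of C5, C2 and the nitrogen. The ring carbon C2 now bears O1 as the oxygen of an ester, with the acetyl unit on O1, and C5 bears C2 in the place of C8. Gas phase, electronic energies, barriers from the minimum at the reactant end of the path; the geometries come from B3LYP-D3(BJ)/def2-SVP. This step's barrier is 77.5 kcal/mol at M06-2X/def2-TZVP and 78.0 kcal/mol at ωB97M-V/def2-TZVP: it moves by +0.5 kcal/mol. The 119 steps of its class computed alike show +0.6 kcal/mol in the median for that change, eight of ten between -1.3 kcal/mol and +2.0 kcal/mol: this step lies inside that span. The class's median move, +0.6 kcal/mol, is smaller than the allowance, so it is the allowance that counts; take the barrier at M06-2X/def2-TZVP of a next step computed alike and add the median of its class; the barrier at ωB97M-V/def2-TZVP should lie within 1.9 kcal/mol of that: eight of ten or more of the counted steps lay inside. This step's own barriers, 77.5 kcal/mol at M06-2X/def2-TZVP and 78.0 kcal/mol at ωB97M-V/def2-TZVP, differ by 0.5 kcal/mol; adding the median gives 78.1 kcal/mol and leaves 0.1 kcal/mol: within the allowance. This step is itself among the 119 steps counted.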